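Student: Which bonds change when this ring closes, and how high is the barrier?

Tutor: Take the bonds in the step as drawn: `c1c(/C=N/c2c(O)cc(cc2)C(OC)=O)ccc(c1)/C=N/c1ccc(C(OC)=O)[c:5]c1OC[CH:7]=[CH2:6]>>c1(/N=C/c2ccc(/C=N/c3c4OC[CH:7][CH2:6][c:5]4c(cc3)C(=O)OC)cc2)ccc(cc1O)C(OC)=O`. One bond forms, C6-C5, and none is drawn as breaking. C6-C7 turns into a single bond. This is a six-membered ring closure by an aryl radical on an allyl group.

Now look at the neighbours of the reacting atoms. C5 is the ring carbon drawn with the open valence in the reactant. It stands between the carbon that bears the ester group and the carbon that bears the allyl oxygen. C6 is the terminal carbon of the allyl group, and C7 is the carbon next to it. In the product, C7 is the carbon drawn as the radical. The rest of the molecule, with its two imine links and the ring that bears the hydroxyl group, is drawn the same on both sides.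

The drawing leaves two questions open. How far apart are C6 and C5 in the transition structure? And what has happened there to C6-C7?

In the computed structures, the new bond stands with C6-C5 of length 2.34 Å in the transition structure, against C6-C5 at 1.52 Å in the path's last minimum. For the other bond, the calculation finds a C6-C7 length of 1.32 Å at the start of the path, C6-C7 at 1.34 Å at the transition state and C6-C7 at 1.48 Å at the end of the path.

Next come the energies. For these, the zero is the path's first minimum, in gas-phase electronic energy. Both geometries and energies are those of OrbMol v2, which is a neural network potential.

So how high is the climb? The computation gives a barrier of 5.9 kcal/mol. And where does the step finish? It comes out with a reaction energy of -36.1 kcal/mol, from start to end of the path. The barrier belongs to a single initial conformer. The potential was trained to match ωB97M-V in def2-TZVPD.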